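`FC(F)(F)[C:3]([CH:1]=[CH2:4])=[CH2:5].N#CCOC(=O)[CH:8]=[CH2:9]`

Six atoms make the ring in which the bonds change: C4, C1, C3, C5, C8 and C9. The step as drawn is `FC(F)(F)[C:3]([CH:1]=[CH2:4])=[CH2:5].N#CCOC(=O)[CH:8]=[CH2:9]>>N#CCOC(=O)[C@H:8]1[CH2:5][C:3](C(F)(F)F)=[CH:1][CH2:4][CH2:9]1`. The step drawn here, read from left to right, is a Diels-Alder reaction.

Reading the drawing as a bench chemist does, I find the trifluoromethyl group on C3 and the ester group on C8. C4-C9 forms and C5-C8 forms, so two new bonds tie the partners into one ring. C1-C3 rises to a double bond. C4-C1 drops to a single bond, C3-C5 drops to a single bond, and C9-C8 drops to a single bond. The saddle point for this path is the exo one.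

The drawing tells me which bonds change, and it leaves me with questions. How high is the climb to that saddle point? From which starting point is it counted? How far does it move when the same structures are treated by another method? And where does the energy stand once the ring is closed?

What follows is electronic energy at ωB97M-V/def2-TZVP on geometries from B3LYP-D3(BJ)/def2-SVP in the gas phase wherever nothing else is named, with each barrier counted from the separated molecules. On that footing the exo saddle point carries a barrier in electronic energy above the separated molecules at ωB97M-V/def2-TZVP//B3LYP-D3(BJ)/def2-SVP in the gas phase that comes to 14.0 kcal/mol.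

Now the starting point. The count has a second place to begin, and from there the step carries a barrier in electronic energy above the complex of the two partners at ωB97M-V/def2-TZVP//B3LYP-D3(BJ)/def2-SVP in the gas phase that comes to 19.6 kcal/mol. Those are two correct answers to one question, and I want to see which of them any quoted figure uses. The gap between the zeros comes with a note of its own: counted from the complex of the two partners the barrier in electronic energy at B3LYP-D3(BJ)/def2-SVP in the gas phase is 7.4 kcal/mol higher than counted from the separated molecules. Keep basis-set superposition in mind: with a double-zeta basis, partners that sit close use each other's basis functions, so the complex and the saddle point both come out a few kcal/mol too low relative to the separated molecules.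

Next I keep the structures and change the method that prices them. In the calculation, keeping the structures of the saddle point and of the minima on both sides as B3LYP-D3(BJ)/def2-SVP gave them, the barrier in electronic energy above the separated molecules in the gas phase is 7.3 kcal/mol at B3LYP-D3(BJ)/def2-SVP, 7.8 kcal/mol at PBE0-D3(BJ)/def2-TZVP, 13.1 kcal/mol at ωB97X-D/6-311+G(d,p) and 14.0 kcal/mol at ωB97M-V/def2-TZVP. Taking the methods one at a time, set against B3LYP-D3(BJ)/def2-SVP, PBE0-D3(BJ)/def2-TZVP//B3LYP-D3(BJ)/def2-SVP moves the barrier, counted from the separated molecules, by 0.5 kcal/mol, which counts as about the same, both in electronic energy in the gas phase. In the same way, set against B3LYP-D3(BJ)/def2-SVP, ωB97X-D/6-311+G(d,p)//B3LYP-D3(BJ)/def2-SVP raises the barrier, counted from the separated molecules, by 5.8 kcal/mol, both in electronic energy in the gas phase.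

What remains is where the step leads, to the closed ring of the product. The step shows a reaction energy in electronic energy between the minima at the two ends of the path at B3LYP-D3(BJ)/def2-SVP in the gas phase that comes to -37.7 kcal/mol. It ends with a reaction energy in electronic energy between the minima at the two ends of the path at ωB97M-V/def2-TZVP//B3LYP-D3(BJ)/def2-SVP in the gas phase that comes to -39.9 kcal/mol.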